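The 2-methoxyphenyl member: `CC[C@@:6]1(c2ccccc2OC)[CH2:3][C:5](=O)[O:4]1>>CC[C:6](c1ccccc1OC)=[O:4].O=[C:5]=[CH2:3]`

The 4-acetylphenyl member: `CC[C@:6]1(c2ccc(C(C)=O)cc2)[CH2:3][C:5](=O)[O:4]1>>CC[C:6](c1ccc(C(C)=O)cc1)=[O:4].O=[C:5]=[CH2:3]`

Taken from left to right as drawn, the one reaction is a [2+2] cycloreversion of a beta-lactone to a ketene and a carbonyl compound and so is the other.

One change separates the 2-methoxyphenyl member from the 4-acetylphenyl member: the aryl group on C6. In the first it is a benzene ring with a methoxy group; in the second, a benzene ring with an acetyl group.

Left-hand side, for each: one molecule, a beta-lactone with a four-membered ring. Ring path: C6, C3, C5, O4, back to C6. C5 is the carbonyl carbon, and C6 carries the ethyl group and the aryl group.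

Right-hand side, for each: two molecules. One is the ketene, the same in both reactions, with C3 and C5 as its carbon atoms. The other is an aryl ethyl ketone, with C6 as its carbonyl carbon and O4 as its oxygen.

Bond changes, the same in both reactions: C3-C6 breaks and O4-C5 breaks, and the ring is gone. C6-O4 rises to a double bond. C3-C5 rises to a double bond.

Where the changed group sits: the aryl group is bonded directly to C6 on both sides, on an atom whose bonds change. Its substituent is further off. The methoxy group stands on the ring carbon next to the one bonded to C6; the acetyl group stands on the ring carbon opposite that one. The ketene carries no aryl group.

Both reaction energies are defined alike: the difference between the separate, relaxed molecules of the two sides, with the left-hand side subtracted; the same structures, optimised at B3LYP-D3(BJ)/def2-SVP, are used for both kinds of energy, and the harmonic frequencies come from that level; lower means further towards the negative; at 1.0 kcal/mol or less apart, two reaction energies are too close to call; the reaction energies compared come from the single level B3LYP-D3(BJ)/def2-SVP, for the gas phase; a molecule's zero-point-corrected energy takes in, beside the electronic energy, the energy that its harmonic vibrations keep at absolute zero.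

The 2-methoxyphenyl member has a reaction energy of 28.5 kcal/mol in electronic energy, the 4-acetylphenyl member one of 26.4 kcal/mol; the two differ by 2.1 kcal/mol, with the 4-acetylphenyl member the lower.

In the zero-point-corrected energy, 23.6 kcal/mol is computed as the reaction energy of the 2-methoxyphenyl member, 21.5 kcal/mol as that of the 4-acetylphenyl member; the two differ by 2.1 kcal/mol, with the 4-acetylphenyl member the lower.

On paper, the 4-acetylphenyl member's reaction forwards and the 2-methoxyphenyl member's backwards add up to an exchange, whose energy is the 4-acetylphenyl member's reaction energy less the 2-methoxyphenyl member's.

Between electronic energy and the zero-point-corrected energy the shifts in reaction energy are -4.9 kcal/mol for the 2-methoxyphenyl member, -4.9 kcal/mol for the 4-acetylphenyl member; the difference is -2.1 kcal/mol both times: unchanged to the tenth.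

In this class, where 170 pairs of 138 reactions are counted, this change of the kind of energy shifts a reaction energy by 5.2 kcal/mol and the difference within a pair by 0.3 kcal/mol, median sizes; in eight pairs out of ten the difference changes by at most 0.6 kcal/mol; ranking is possible in electronic energy for 136 pairs: in the zero-point-corrected energy the ranking comes out the same in 128, opposite in none, too close to call in 8; this pair was itself counted.

On a further pair from this class, take the difference in the zero-point-corrected energy to be its value in electronic energy: within 0.6 kcal/mol of that value eight times out of ten; of the 136 ranked pairs the ranking survives in 128; one reaction energy alone shifts by 5.2 kcal/mol in the median, at least double the 0.3 kcal/mol of a difference; agreement between the two settings is counted; the accuracy of the harmonic treatment is a separate matter.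

In this pair the difference is the same to the tenth at both settings, within the rule's 0.6 kcal/mol; the ranking is the same both times: the 4-acetylphenyl member lies lower in electronic energy and in the zero-point-corrected energy.

How often such an estimate holds was counted on some computed cases of the class; for further cases it may hold less often.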